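The bonds to be made and broken carry their atom labels in the reaction `c1coc([C:4]([CH:7]=[CH2:3])=[O:2])c1.C1C[CH:9]=[CH:6]1>>c1coc([C:4]2=[CH:7][CH2:3][C@H:6]3CC[C@H:9]3[O:2]2)c1`. The step drawn here, read from left to right, is a hetero-Diels-Alder reaction of a heterodiene with an alkene. On the left stands a ketone whose carbonyl carbon C4 is double-bonded to O2. C4 also carries a furan ring, attached through the ring carbon next to the furan oxygen, and a vinyl group made of C7 and its methylene end C3. The chain O2, C4, C7, C3 is the heterodiene. Its partner is cyclobutene, a four-membered ring of carbon atoms: the alkene carbons C6 and C9 each bear one hydrogen, and the other two ring atoms are methylene groups. On the right stands one molecule. C3-C6 is a new bond, joining the methylene end to an alkene carbon, and O2-C9 is a new bond, joining the carbonyl oxygen to the other alkene carbon. C4-O2 drops to a single bond, C3-C7 drops to a single bond, and C6-C9 drops to a single bond, while C7-C4 rises to a double bond. O2, C4, C7, C3, C6 and C9 make up a six-membered ring that contains one oxygen and shares C6 and C9 with the four-membered ring. In the product, C4 bears the furan ring, C3 is a methylene group between C7 and C6, and C6 and C9 are drawn as stereocentres. Each reaction energy is taken between the separate, relaxed molecules of the two sides; all energies are electronic energies in the gas phase; both levels are run on one set of geometries, from B3LYP-D3(BJ)/def2-SVP. This step's reaction energy reads -35.8 kcal/mol at B3LYP-D3(BJ)/def2-SVP and -28.7 kcal/mol at B3LYP-D3(BJ)/def2-TZVP: the reaction energy shifts by +7.1 kcal/mol. Among the 174 steps counted for this class, the median shift is +7.1 kcal/mol, with eight of ten between +6.6 kcal/mol and +7.9 kcal/mol; among those counted, this step lies inside that span. On a further step of the class, add 7.1 kcal/mol to its reaction energy at B3LYP-D3(BJ)/def2-SVP to estimate the one at B3LYP-D3(BJ)/def2-TZVP, usually to within 0.8 kcal/mol (how far that span reaches from its median); the margin tells how well the one level can stand in for the other in this class, not how accurate either is. Worked on this step, -35.8 kcal/mol plus 7.1 kcal/mol makes -28.7 kcal/mol: the value at B3LYP-D3(BJ)/def2-TZVP, to the tenth.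

How often such an estimate holds was counted on some computed cases of the class; for further cases it may hold less often.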